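`COC(=O)C[C:4]([C-:6](C(F)(F)F)[N+:5](C)=[CH2:2])=[O:8]>>COC(=O)C[C:4]1=[C:6](C(F)(F)F)[N:5](C)[CH2:2][O:8]1`

`CCC[C:4]([C-:6](C(F)(F)F)[N+:5](C)=[CH2:2])=[O:8]>>CCC[C:4]1=[C:6](C(F)(F)F)[N:5](C)[CH2:2][O:8]1`

One class holds both reactions shown: taken from left to right as drawn, either one is a ring closure of an acyl azomethine ylide to a 4-oxazoline.

One swap separates the two: the group on C4 is a (methoxycarbonyl)methyl in the (methoxycarbonyl)methyl member and a propyl in the propyl member. Left-hand side, both members: an open-chain ylide. C6 carries the formal minus charge, N5 carries the formal plus, and N5 is double-bonded to the methylene carbon C2. C6 is also bonded to C4, a carbonyl carbon whose oxygen is O8. C2 and O8 have no bond here.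

Right-hand side, both members: a five-membered ring with no formal charges. Going round it: O8, C2, N5, C6, C4, and back to O8.

New on the right is C2-O8, which forms and closes the ring. As drawn, no pair of atoms loses its connection. N5-C2 drops to a single bond, C4-O8 drops to a single bond, and C6-C4 rises to a double bond.

Where the changed group sits: on C4 on both sides, so directly on an atom whose bonds change. On the left C4 is the carbonyl carbon; on the right it is a ring carbon, double-bonded to C6. C4 is also next to O8, the oxygen end of the new bond. The ester group of the (methoxycarbonyl)methyl member stands one methylene away from C4, and the propyl member's chain runs three carbons out from C4.

Lower means more negative or less positive, and a lower member is named only where the two differ by more than 1.0 kcal/mol; the same structures, optimised at B3LYP-D3(BJ)/def2-SVP, are used for both kinds of energy, and the harmonic frequencies come from that level; only the kind of energy changes; level and medium stay B3LYP-D3(BJ)/def2-SVP and the gas phase; for both members the reaction energy is taken between the reactant and the product, each at its lowest located minimum, right-hand side less left-hand side; free energy is meant at 298.15 K, with each molecule as an ideal gas at 1 atm.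

In electronic energy, -9.7 kcal/mol is computed as the reaction energy of the (methoxycarbonyl)methyl member, -11.6 kcal/mol as that of the propyl member: the propyl member is lower in reaction energy by 1.9 kcal/mol.

For the reaction energy in free energy the calculation returns -8.2 kcal/mol for the (methoxycarbonyl)methyl member and -10.3 kcal/mol for the propyl member: a difference of 2.1 kcal/mol, and the propyl member lies lower.

On paper, the propyl member's reaction forwards and the (methoxycarbonyl)methyl member's backwards add up to an exchange, whose energy is the propyl member's reaction energy less the (methoxycarbonyl)methyl member's.

The shifts from electronic energy to free energy are +1.5 kcal/mol (the (methoxycarbonyl)methyl member) and +1.3 kcal/mol (the propyl member); that takes the difference from -1.9 kcal/mol to -2.1 kcal/mol: a change of 0.2 kcal/mol.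

The count for this class covers 30 pairs built from 33 reactions: by size, reaction energies shift by 1.3 kcal/mol in the median and differences change by 0.2 kcal/mol; eight in ten differences change by no more than 0.6 kcal/mol; a lower member can be named in electronic energy in 23 pairs: in free energy the same member is lower in 22, the other in none, and the call is too close in 1; this pair is one of the pairs counted for the class.

For a pair of the class that was not counted, the difference in free energy can be put equal to the one in electronic energy, a rule that is off by 0.6 kcal/mol or less eight times out of ten; the ranking is kept in 22 of 23 ranked pairs; a difference changes by 0.2 kcal/mol in the median, a reaction energy on its own shifts by 1.3 kcal/mol: at least twice as much; the counts compare one setting with the other and give no verdict on the harmonic treatment.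

For this pair the rule is off by 0.2 kcal/mol, a miss within the 0.6 kcal/mol that covers eight pairs in ten; the ranking is the same both times: the propyl member lies lower in electronic energy and in free energy.

How often such an estimate holds was counted on some computed cases of the class; for further cases it may hold less often.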